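`COC[C-:5]([N+:3]#[C:1]C)[CH:6]=[C:10](C)[CH3:8]`

A methyl group sits on C1, a methoxymethyl group sits on C5, and C10 carries two methyl groups, one of them C8, in `COC[C-:5]([N+:3]#[C:1]C)[CH:6]=[C:10](C)[CH3:8]>>COC[C:5](/[N:3]=[CH:1]/C)=[CH:6]/[C:10](C)=[CH2:8]`. The step drawn here, read from left to right, is a [1,6] shift of hydrogen from a methyl group, cis to the dipole on the far carbon of the vinyl group, to the nitrile carbon of a C-vinyl nitrile ylide, giving a 2-azatriene. The reactant is a neutral molecule with two formal charges: a plus on N3, which is triply bonded to C1 and singly bonded to C5, and a minus on C5. C5 joins N3, the methoxymethyl group and the vinyl group, whose inner carbon C6 bears one hydrogen and whose far carbon is C10. H8 is one of the three hydrogens on C8. The chain between the two carbons that exchange this hydrogen runs C8, C10, C6, C5, N3, C1, six atoms in all. The H8-C8 bond breaks and the H8-C1 bond forms. The C8-C10 bond rises to a double bond, the C10-C6 bond drops to a single bond, and the C6-C5 bond rises to a double bond. In the product C8 is a methylene end, C1 bears the former H8 and its methyl group in a carbon-nitrogen double bond, and both formal charges are gone. Barriers from the reactant at its lowest located minimum, in electronic energy, in the gas phase, on geometries optimised at B3LYP-D3(BJ)/def2-SVP. From M06-2X/def2-TZVP to ωB97M-V/def2-TZVP this step's barrier goes from 14.9 kcal/mol to 13.9 kcal/mol: by -1.0 kcal/mol. In its class 166 steps are computed alike, median move -1.0 kcal/mol; the middle eight tenths reach from -1.5 kcal/mol to -0.7 kcal/mol: this step lies inside that span. Take the barrier at M06-2X/def2-TZVP of a next step computed alike and add the median of its class; the barrier at ωB97M-V/def2-TZVP should lie within 0.5 kcal/mol of that: of the steps counted, eight of ten or more bear that out. By themselves this step's two barriers differ by 1.0 kcal/mol; the sum with the median is 13.9 kcal/mol, 0.0 kcal/mol the distance left: within the allowance. This step is one of the 166 steps counted.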